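Notes to self on the acyl shift, starting at the reactant end, with every bond still as drawn. The reactant is `C[C:4](=O)[NH:9]/[C:8](O)=[N:3]/O` and the product is `[H]/[N:9]=[C:8](\O)[N:3](O)[C:4](C)=O`.

What the drawing says. C4 is the carbonyl carbon of the acetyl group; it carries a methyl group and the carbonyl oxygen, and in the reactant it is bonded to N9. N9 also holds a hydrogen and is bonded to C8. C8 carries a hydroxyl group and is double-bonded to N3, which bears a hydroxyl group of its own. In the product the acetyl group sits on N3, and N9 keeps its hydrogen as an imine nitrogen.

The list of changes is short. C4-N3 forms. N9-C4 breaks. N9-C8 rises to a double bond. C8-N3 drops to a single bond. The reacting atoms C4, N9, C8 and N3 make a ring of four atoms at the transition state, with the acetyl carbon passing from one nitrogen to the other across C8.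

Questions to carry along the path. Where do C4 and N3 stand at the start of the stretch in which the bonds change, and what is the energy there? Do the bond that forms and the bond that breaks go together or one after the other? Where on that stretch is the transition state? How high is the barrier?

Conventions come next. For the bonds, by bond order is meant the Wiberg bond order in the IAO basis, by charge the IAO charge. For the energies, the level is B3LYP-D3(BJ)/def2-SVP in the gas phase and the energies are given in electronic energy, unless something else is named; a barrier is counted from the minimum at the reactant end of the path.

Look at the acetyl carbon and its two nitrogens at the start of the stretch. The calculation gives a point where, 1% into the stretch of the path in which the bonds change, the electronic energy at B3LYP-D3(BJ)/def2-SVP in the gas phase stands at 11.3 kcal/mol above the minimum at the reactant end of the path; C4-N3 is 2.58 Å long (bond order 0.02), N9-C4 is 1.44 Å long (1.00).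

Next thing to watch is the pair of bonds at C4 and their order of events. According to the calculation, along the path N9-C4 and C4-N3 change together. Each of the two has its own midpoint: N9-C4 reaches half of its change at 53% of the stretch of the path in which the bonds change, and C4-N3 reaches half of its change at 54% of that stretch.

Then the location of the top. In the calculation, the transition state comes at 49% of that stretch. At that spot the same two distances are the ones to read: 49% into the stretch of the path in which the bonds change, the electronic energy at B3LYP-D3(BJ)/def2-SVP in the gas phase stands at 42.1 kcal/mol above the minimum at the reactant end of the path; C4-N3 is 1.88 Å long (bond order 0.44), N9-C4 is 1.63 Å long (0.69).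

For the height, the calculation gives a barrier of 42.1 kcal/mol in electronic energy above the minimum at the reactant end of the path at B3LYP-D3(BJ)/def2-SVP in the gas phase. A single-point energy on the same geometries gives a barrier of 41.4 kcal/mol in electronic energy above the minimum at the reactant end of the path at ωB97M-V/def2-TZVP//B3LYP-D3(BJ)/def2-SVP in the gas phase.

Last, the product end, where the thing to check is the acetyl carbon on its new nitrogen and its distance from the old one. The calculation places a point there: 99% into the stretch of the path in which the bonds change, the electronic energy at B3LYP-D3(BJ)/def2-SVP in the gas phase stands at 6.6 kcal/mol above the minimum at the reactant end of the path; C4-N3 is 1.43 Å long (bond order 1.01), N9-C4 is 2.76 Å long (0.01).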